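`C[N:9](C)Cc1c(F)c(F)c(F)c(F)c1F.N#C[CH2:7][Br:4]`

Take the two bonds N9-C7 and C7-Br4 in this reaction: `C[N:9](C)Cc1c(F)c(F)c(F)c(F)c1F.N#C[CH2:7][Br:4]>>C[N+:9](C)(Cc1c(F)c(F)c(F)c(F)c1F)[CH2:7]C#N.[Br-:4]`. N9-C7 forms and C7-Br4 breaks. As drawn, from left to right, this step is a Menshutkin reaction (an amine with an alkyl halide).

Read the left side with care. N9 carries two methyl groups and a methylene group that leads to a benzene ring with five fluorines. C7 carries the cyano group and Br4. On the right side, N9 is bonded to four carbons and bears a positive formal charge, and Br4 stands alone as bromide. You see two neutral molecules turn into two ions.

How high is the barrier? Before you answer, ask what that word means here. What kind of energy, counted from which zero, at which level, in which medium? Let us fix the terms: what follows is electronic energy at ωB97M-V/def2-TZVP on geometries from B3LYP-D3(BJ)/ma-def2-SVP (with p functions on hydrogen) in a conductor-like polarizable continuum model of acetonitrile wherever nothing else is named, with each barrier counted from the separated molecules; the geometries were optimised in that medium too. The saddle point of this step has a barrier in electronic energy above the separated molecules at ωB97M-V/def2-TZVP//B3LYP-D3(BJ)/ma-def2-SVP (with p functions on hydrogen) in a conductor-like polarizable continuum model of acetonitrile that comes to 13.1 kcal/mol.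

Where else can a count begin? The molecules `CN(C)Cc1c(F)c(F)c(F)c(F)c1F` and `N#CCBr` also form a complex, and you meet it as the minimum at the reactant end of the path. Start from that minimum and you read a barrier in electronic energy above the complex of the two partners at ωB97M-V/def2-TZVP//B3LYP-D3(BJ)/ma-def2-SVP (with p functions on hydrogen) in a conductor-like polarizable continuum model of acetonitrile that comes to 18.2 kcal/mol. How far apart do the two zeros lie? Counted from the complex of the two partners the barrier in electronic energy at B3LYP-D3(BJ)/ma-def2-SVP (with p functions on hydrogen) in a conductor-like polarizable continuum model of acetonitrile is 5.7 kcal/mol higher than counted from the separated molecules. One caution: in a basis of this size each partner borrows the other's basis functions once the two are close, which lowers the complex and the transition state by a few kcal/mol against the separated molecules (basis-set superposition).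

Now keep the structures as they are and change the method. What does each method give for this one saddle point? On the geometries optimised at B3LYP-D3(BJ)/ma-def2-SVP (with p functions on hydrogen), the saddle point's and those of the minima on both sides, the barrier in electronic energy above the separated molecules in a conductor-like polarizable continuum model of acetonitrile comes to 5.2 kcal/mol at B3LYP-D3(BJ)/ma-def2-SVP (with p functions on hydrogen), 9.7 kcal/mol at PBE0-D3(BJ)/def2-TZVP, 13.8 kcal/mol at ωB97X-D/def2-TZVP and 13.1 kcal/mol at ωB97M-V/def2-TZVP.

Where does the path end? It ends at the minimum on the product side, with the cation and the bromide. The step has a reaction energy of -17.7 kcal/mol in electronic energy between the minima at the two ends of the path at ωB97M-V/def2-TZVP//B3LYP-D3(BJ)/ma-def2-SVP (with p functions on hydrogen) in a conductor-like polarizable continuum model of acetonitrile. The path shows a reaction energy of -19.2 kcal/mol in electronic energy between the minima at the two ends of the path at B3LYP-D3(BJ)/ma-def2-SVP (with p functions on hydrogen) in a conductor-like polarizable continuum model of acetonitrile.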